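`C=[C:1]=[C:7](/[C:3](N)=C\C)[NH2:9]`

Start with what sits on the reacting atoms. C7 bears an amino group through N9, and its neighbour C3 bears a second amino group. The step as drawn is `C=[C:1]=[C:7](/[C:3](N)=C\C)[NH2:9]>>C=[C:1]([C-:7]=[NH2+:9])/[C:3](N)=C\C`. The bonds that change in this step: a carbon-carbon bond forms, a carbon-carbon bond breaks, a carbon-nitrogen single bond becomes a double bond and a carbon-carbon double bond becomes a single bond; the members of its class, steps that start from one molecule, drawn from a public data set and recomputed here, share this pattern. The sorting looks at the changing bonds and at which of them share an atom, at nothing beyond in the molecule; the members hold up to 10 non-hydrogen atoms.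

What is the reactant? You have an open chain of six carbons carrying two amino groups. At one end, a methylene carbon is double-bonded to C1, and C1 is double-bonded to C7, which gives two cumulated double bonds meeting at C1. C1 carries no further group. C7 holds N9 and C3 by single bonds. Besides its amino group, C3 has a double bond to a carbon that bears one hydrogen and a methyl group.

Which bonds change, and between which atoms? C3-C7 breaks, and the new bond C3-C1 forms. C7-C1 drops to a single bond, and C7-N9 rises to a double bond.

What shape do the reacting atoms take at the saddle point? C1, C3 and C7 form a three-membered ring there, and N9 lies outside it.

What is new in the product? The chain now branches at C1, which bears C3 beside C7 and the methylene carbon. C7 has two neighbours, C1 and N9, and a formal negative charge, while N9 bears a formal positive charge.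

B3LYP-D3(BJ)/def2-SVP for energies, geometries and harmonic frequencies alike, an ideal gas at 298.15 K and 1 atm; in this class one molecule passes through the saddle point, and barriers count from the minimum at the reactant end of the path. Three terms lead from the electronic barrier to the free energy of activation: zero-point energy, thermal enthalpy, and minus the temperature times the entropy, each as a change. This step's barrier goes from 53.4 kcal/mol in electronic energy to 52.1 kcal/mol in free energy: by -1.3 kcal/mol. 110 steps of the class are counted: their median correction is -1.6 kcal/mol, and four of five run from -2.5 kcal/mol to -0.8 kcal/mol; this step's correction lies inside that range. Taking 1.6 kcal/mol off the electronic barrier of each of these steps gave the one in free energy to within 0.9 kcal/mol in at least four cases in five: the margin to keep. Checked on this step itself: 51.8 kcal/mol from the rule, 52.1 kcal/mol from the calculation, a distance of 0.3 kcal/mol, inside the margin.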